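`COc1ccc([C:6]2=[CH:11][C@@H:10]3[O:9][C:4](=O)[C@@:7]2(F)[CH:1]=[CH:2]3)cc1>>O=[C:4]=[O:9].COc1ccc(-[c:6]2[c:7](F)[cH:1][cH:2][cH:10][cH:11]2)cc1`

`O=[N+]([O-])c1ccc([C:6]2=[CH:11][C@H:10]3[O:9][C:4](=O)[C@:7]2(F)[CH:1]=[CH:2]3)cc1>>O=[C:4]=[O:9].O=[N+]([O-])c1ccc(-[c:6]2[c:7](F)[cH:1][cH:2][cH:10][cH:11]2)cc1`

The two reactions drawn here belong to one class: read from left to right, each is a retro-Diels-Alder loss of carbon dioxide from the bicyclic adduct of a 2-pyrone and an alkyne.

One group separates the two structures: the 4-methoxyphenyl member has a methoxy group on the aryl ring attached at C6, and the 4-nitrophenyl member has a nitro group in that same spot, opposite the aryl ring's link to C6. The connectivity of the rest is identical. Each starting material is a bridged lactone built on a six-membered carbon ring. That ring has one double bond between C6 and C11 and another between C1 and C2. Its two bridgeheads are C7, which also bears the fluorine, and C10, which bears a hydrogen. The bridge across them is an ester unit: the carbonyl carbon C4 is bonded to C7, the ring oxygen O9 is bonded to C10, and C4 and O9 are bonded to each other.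

In both reactions two bonds break, C7-C4 and C10-O9. Nothing new is joined. O9-C4 rises to a double bond, and the bridge leaves as carbon dioxide. The carbon ring stays behind as a benzene ring. The aryl group stands on C6, which is in neither broken bond and is bonded directly to C7, one end of C7-C4. The methoxy or nitro group itself sits further off, out on the aryl ring. Besides carbon dioxide, each member gives a biaryl, with fluorine on C7 and the aryl ring, still carrying its methoxy or nitro group, on the neighbouring C6.

Every barrier below is an electronic energy in the gas phase; the zero of both barriers is the reactant at its lowest located minimum; which barrier is the lower is said only for gaps over 1.0 kcal/mol; one set of geometries, from B3LYP-D3(BJ)/def2-SVP, serves both levels. The 4-methoxyphenyl member's barrier stands at 12.4 kcal/mol and the 4-nitrophenyl member's at 14.3 kcal/mol at B3LYP/def2-SVP: the 4-methoxyphenyl member has the lower barrier, by 1.9 kcal/mol. The 4-methoxyphenyl member comes to a barrier of 11.8 kcal/mol at B3LYP-D3(BJ)/def2-SVP, the 4-nitrophenyl member to one of 14.0 kcal/mol; the gap is 2.2 kcal/mol, and the lower barrier is the 4-methoxyphenyl member's. Between B3LYP/def2-SVP and B3LYP-D3(BJ)/def2-SVP the two barriers move by -0.6 kcal/mol (the 4-methoxyphenyl member) and -0.3 kcal/mol (the 4-nitrophenyl member); taken as the 4-nitrophenyl member's barrier less the 4-methoxyphenyl member's, the gap is +1.9 kcal/mol at B3LYP/def2-SVP and +2.2 kcal/mol at B3LYP-D3(BJ)/def2-SVP, a move of 0.3 kcal/mol. With 329 pairs of 247 reactions of this class counted, the same change of level moves a barrier by 0.3 kcal/mol in the median and a pair's gap by 0.1 kcal/mol, sizes without sign; eight of ten gaps move by 0.3 kcal/mol or less; where the gap is called at B3LYP/def2-SVP, in 126 pairs, the order holds at B3LYP-D3(BJ)/def2-SVP in 116, turns in none and is too close to call in 10; the class's count takes in this pair too. If a further pair of this class is in question, take the gap at B3LYP/def2-SVP as the estimate of the gap at B3LYP-D3(BJ)/def2-SVP, usually to within 0.3 kcal/mol; the barriers themselves move at least twice as far: 0.3 kcal/mol in the median against 0.1 kcal/mol; these numbers are on the change of level alone, not on how true either level is. Worked on this pair: a move of 0.3 kcal/mol, within the allowance of 0.3 kcal/mol; and the order stands: the lower barrier is the 4-methoxyphenyl member's at B3LYP/def2-SVP and at B3LYP-D3(BJ)/def2-SVP.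

How often such an estimate holds was counted on some computed cases of the class; for further cases it may hold less often.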